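What sits at the reacting atoms of these two molecules, and which bonds join them?

Take the groups at those atoms in turn. In `COC(=O)[C:2]#[N+:5][N-:7]C` a chain of three atoms runs C2, N5, N7: C2 carries the methyl ester group through its carbonyl carbon, N7 carries a methyl group, and N5 stands between them with no substituent. N5 bears the formal plus charge and N7 the formal minus charge; C2-N5 is drawn as a triple bond and N5-N7 as a single bond. In `c1coc([C:8]#[N:6])n1` the cyano carbon C8 is bonded to the oxazole ring, at the ring carbon between the ring oxygen and the ring nitrogen, and the terminal nitrogen N6 is bonded to C8 alone. The full equation is `COC(=O)[C:2]#[N+:5][N-:7]C.c1coc([C:8]#[N:6])n1>>COC(=O)[c:2]1[n:5][n:7](C)[c:8](-c2ncco2)[n:6]1`.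

As drawn, from left to right, this step is a 1,3-dipolar cycloaddition of a nitrile imine to a cyano group.

Two bonds form: C2-N6 joins the ester-bearing carbon to the cyano nitrogen, and N7-C8 joins the methyl-bearing nitrogen to the cyano carbon. In the product `COC(=O)[c:2]1[n:6][c:8](-c2ncco2)[n:7](C)[n:5]1`, a triazole, N6 stands between C2 and C8, and N7 has three bonds: to N5, to C8 and to its methyl group. C2-N5 and N6-C8, each drawn triple on the reactant side, are ring bonds in the product, which is drawn with no formal charge.

The level is B3LYP-D3(BJ)/def2-SVP throughout, and the kind of energy is electronic; every structure stays as optimised in the gas phase; a solvent model changes the energy alone; as its zero a barrier has the separated molecules. In the gas phase this step's barrier is 2.7 kcal/mol; in a conductor-like polarizable continuum model of toluene it is 4.1 kcal/mol; that makes a shift of +1.4 kcal/mol. With 48 steps of this class counted, this change of medium moves the barrier by +2.1 kcal/mol in the median; +1.2 kcal/mol to +2.6 kcal/mol covers eight of ten steps; this step is one of the counted; it lies within that span. If a further step of this class is in question, to get the barrier in the conductor-like model of toluene, add 2.1 kcal/mol to the one in the gas phase; the margin on that is 0.9 kcal/mol, the farthest that the span runs from its median; the margin is on the shift alone, not on how true the continuum model is. Carried out on this step, the rule gives 2.7 kcal/mol plus 2.1 kcal/mol, that is 4.8 kcal/mol; the barrier computed in the conductor-like model of toluene is 4.1 kcal/mol; the two lie 0.7 kcal/mol apart, inside the margin; with nothing added the gap would be 1.4 kcal/mol.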